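The bonds to be made and broken can be read from `CC(C)(C)[C:2]1=[C:6](C)[CH2:1][S:8](=O)(=O)[CH2:7]1>>CC(C)(C)[C:2]([C:6](C)=[CH2:1])=[CH2:7].O=[S:8]=O`. C7-S8 breaks. C1-S8 breaks. C7-C2 rises to a double bond, and C6-C1 rises to a double bond. C2-C6 drops to a single bond. No pair of atoms that is unbonded in the reactant ends up bonded, so the step makes no new connection: it redistributes bonds within the carbon frame while sulfur departs.

The reactant `C[C:6]1=[C:2](C(C)(C)C)[CH2:7][S:8](=O)(=O)[CH2:1]1` is a five-membered ring of four carbons and one sulfur. S8 carries two oxygens and is bonded to the methylene carbons C1 and C7. C1 is bonded to C6, C7 is bonded to C2, and C2 and C6 share the one carbon-carbon double bond of the ring. C2 bears the tert-butyl group and C6 bears the methyl group. The two sides of the ring therefore differ: C7 stands next to the carbon with the tert-butyl group, C1 next to the carbon with the methyl group, so C7-S8 and C1-S8 are two distinct bonds as drawn.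

Two products come from the one reactant. S8 leaves with both of its oxygens as `O=S=O`, a fragment that carries no carbon. The four carbons C7, C2, C6 and C1 remain as the open chain `[CH2:1]=[C:6](C)[C:2](=[CH2:7])C(C)(C)C`, a diene with C7 and C1 as its methylene ends and with the tert-butyl and methyl groups still on C2 and C6. Each of these four carbons keeps four bonds in the drawing: where C1 and C7 each had a bond to sulfur, each now has a second bond to its carbon neighbour, and C2 and C6 are joined by one bond in place of two. How high is the saddle point between the ring and the separated diene and sulfur dioxide?

Energies are electronic, at B3LYP-D3(BJ)/def2-SVP; the barrier is counted from the minimum at the reactant end of the path; each number in a solvent rests on single points at the gas-phase geometries and is set against the gas phase; 0.5 kcal/mol or less counts as about the same. The calculation gives a barrier of 22.1 kcal/mol in the gas phase for the departure of S8 with its two oxygens. In acetonitrile the conductor-like model raises the barrier by 1.8 kcal/mol and SMD raises it by 2.1 kcal/mol. In toluene the conductor-like model raises the barrier by 1.1 kcal/mol and SMD raises it by 1.4 kcal/mol. Of the two solvents in the conductor-like model, acetonitrile gives the higher barrier, by 0.7 kcal/mol. The charges are IAO charges. The labelled atoms are the ring atoms C1, C2, C6, C7 and S8 as drawn, and at them C7-S8 and C1-S8 break, C7-C2 and C6-C1 rise to double bonds, and C2-C6 drops to a single bond. The labelled atoms bear 0.63 e less charge, whatever its sign, at the transition state than at the reactant end of the path. In every 100 steps computed alike whose labelled atoms bear over 0.10 e less charge, signs aside, at the transition state, acetonitrile in the conductor-like model lowers the barrier in 31, raises it in 33 and leaves it about the same in 36: this step belongs to the 33 with the higher barrier; in SMD acetonitrile raises this step's barrier. B3LYP-D3(BJ)/def2-SVP puts this step's gas-phase barrier too low: on the same geometries ωB97M-V/def2-TZVP gives 36.8 kcal/mol.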